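`CCC[C:6]1([N+:5](C)(C)[O-:9])CC[CH2:4]1`

Let us start with what is drawn on the board. We have a four-membered carbon ring, and one of its carbons, C6, carries a propyl chain and the nitrogen N5. That nitrogen bears two methyl groups and the oxygen O9, with a formal plus charge on N5 and a formal minus charge on O9. Next to C6 in the ring stands C4, which carries the hydrogen H4. The other two ring carbons are methylene groups, and they keep their bonds on both sides of the drawing.

The reaction as drawn is `CCC[C:6]1([N+:5](C)(C)[O-:9])CC[CH2:4]1>>CCC[C:6]1=[CH:4]CC1.C[N:5](C)[OH:9]`. As drawn, from left to right, this step is a Cope elimination.

Reading across the arrow, we see that H4-O9 forms, H4-C4 breaks and C6-N5 breaks. C4-C6 rises to a double bond, and the propyl chain stays on C6. N5 departs with its two methyl groups and O9, and O9 now holds the former H4.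

So what do we want to ask? How high is the saddle point between these two ends? From where do we count it? What happens to the number when we keep the structures and change the level of theory? And where does the step lead?

Before any energy goes on the board, we agree on a convention: unless the sentence names something else, read every energy as electronic energy at ωB97M-V/def2-TZVP on geometries from B3LYP-D3(BJ)/def2-SVP in the gas phase and every barrier as measured from the reactant at its lowest located minimum. Counted that way, the calculation has a 32.4 kcal/mol barrier in electronic energy above the reactant at its lowest located minimum at ωB97M-V/def2-TZVP//B3LYP-D3(BJ)/def2-SVP in the gas phase.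

We have one reactant here, so no separated partners enter the count. The path does have its own starting point, though, and beside our number we write a 32.4 kcal/mol barrier in electronic energy above the minimum at the reactant end of the path at ωB97M-V/def2-TZVP//B3LYP-D3(BJ)/def2-SVP in the gas phase.

Now the level of theory. Level after level on the same structures (the saddle point and the minima on both sides, from B3LYP-D3(BJ)/def2-SVP), the barrier in electronic energy above the reactant at its lowest located minimum in the gas phase reads 22.4 kcal/mol at B3LYP-D3(BJ)/def2-SVP, 33.2 kcal/mol at M06-2X/6-311+G(d,p), 27.5 kcal/mol at ωB97X-D/def2-SVP and 32.4 kcal/mol at ωB97M-V/def2-TZVP. Let us take the shifts one at a time. For the first, with B3LYP-D3(BJ)/def2-SVP as the reference, M06-2X/6-311+G(d,p)//B3LYP-D3(BJ)/def2-SVP gives a barrier, counted from the reactant at its lowest located minimum, that is 10.8 kcal/mol higher, in electronic energy in the gas phase. For the second, with B3LYP-D3(BJ)/def2-SVP as the reference, ωB97X-D/def2-SVP//B3LYP-D3(BJ)/def2-SVP gives a barrier, counted from the reactant at its lowest located minimum, that is 5.1 kcal/mol higher, in electronic energy in the gas phase.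

Where does the step lead? We write a 4.5 kcal/mol reaction energy in electronic energy between the minima at the two ends of the path at ωB97M-V/def2-TZVP//B3LYP-D3(BJ)/def2-SVP in the gas phase. We also write a 1.9 kcal/mol reaction energy in electronic energy between the minima at the two ends of the path at B3LYP-D3(BJ)/def2-SVP in the gas phase.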